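A: Start with the reactant, `O=[C:2]1[CH2:5]/[C:8](=C\c2ncco2)[O:7]1`. Its ring holds four atoms: the carbonyl carbon C2, the methylene carbon C5, the alkene carbon C8 and the ring oxygen O7.

B: What sits on those ring atoms?

A: C2 carries the carbonyl oxygen, so the ring is a lactone, with O7 as its ester oxygen. C5 carries two hydrogens and nothing else outside the ring. C8 carries an exocyclic double bond to a methine carbon, and that carbon bears an oxazole ring through the position between the ring's nitrogen and oxygen.

B: So C8 is bonded to O7, to C5 and to that methine carbon. What becomes of them?

A: The reaction as drawn is `O=[C:2]1[CH2:5]/[C:8](=C\c2ncco2)[O:7]1>>O=[C:2]=[O:7].C(c1ncco1)=[C:8]=[CH2:5]`. The products are carbon dioxide, `O=C=O`, and the allene `C=C=Cc1ncco1`.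

B: Where do the atoms of carbon dioxide come from?

A: C2 leaves with O7 and the carbonyl oxygen, so C2 ends up with a double bond to each oxygen.

B: And the rest of the skeleton?

A: C8 and C5 stay bonded, and C8 keeps its double bond to the methine carbon. C8 becomes the middle carbon of the allene, with C5 as its methylene end.

B: Count the bonds for me.

A: Two ring bonds break, C5-C2 and O7-C8. C5-C8 rises to a double bond, and C2-O7 rises to a double bond. The lactone ring is gone in the products.

B: Does the oxazole ring touch any bond that changes?

A: Its atoms stand as drawn on both sides of the arrow, and it stays on the methine carbon, which is the allene's other end. All three structures are drawn neutral.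

B: Then how high is the saddle point between these two ends?

A: No structure was relaxed in a solvent: each number there rests on single points at the gas-phase geometries and is set against the gas phase; energies are electronic, at B3LYP-D3(BJ)/def2-SVP, the barrier counted from the minimum at the reactant end of the path; 0.5 kcal/mol or less counts as about the same. The calculation gives a barrier of 52.3 kcal/mol in the gas phase for this step.

B: In acetonitrile the conductor-like model lowers the barrier by 1.3 kcal/mol and SMD lowers it by 0.7 kcal/mol.

A: In toluene the conductor-like model lowers the barrier by 0.7 kcal/mol and SMD lowers it by 0.4 kcal/mol: the second counts as about the same as in the gas phase.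

B: Of the two solvents in the conductor-like model, acetonitrile gives the lower barrier, by 0.6 kcal/mol.

A: Charges are IAO charges. The labelled atoms are the lactone ring's C2, C5, C8 and O7, where C5-C2 breaks, O7-C8 breaks, C5-C8 rises to a double bond and C2-O7 rises to a double bond.

B: Signs aside, the labelled atoms bear 0.34 e more charge at the transition state than at the reactant end of the path. Of every 100 steps computed alike whose labelled atoms bear over 0.10 e more charge, signs aside, at the transition state, acetonitrile in the conductor-like model lowers the barrier in 62, leaves it about the same in 21 and raises it in 17: this step is one of the 62 with the lower barrier; in SMD acetonitrile lowers this step's barrier.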